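`C[CH:6]([OH:7])[NH:8][C:1](=O)O`

C1-O7, N8-C1 and C6-O7 are the bonds to make and break in `C[CH:6]([OH:7])[NH:8][C:1](=O)O>>[H]/[N:8]=[CH:6]/C.O=[C:1](O)[OH:7]`. The steps classed with this one are steps that start from one molecule, taken from two public data sets and computed anew; they share one pattern of bonds with it: a carbon-oxygen bond forms, a carbon-nitrogen bond breaks, a carbon-oxygen bond breaks and a carbon-nitrogen single bond becomes a double bond. Membership goes by the changing bonds and by which of them share an atom, not by what else the molecule bears; the largest member has 10 non-hydrogen atoms.

The starting material is a small open chain: a carbamic acid on one side, and on the other a carbon bearing both oxygen and nitrogen. C6 carries a methyl group, one hydrogen, the hydroxyl oxygen O7 and N8. O7 carries one hydrogen. N8 carries one hydrogen and links C6 to C1. C1 is the acid carbon, with a carbonyl oxygen and a hydroxyl group of its own besides N8. In this step C1-O7 forms, joining the hydroxyl oxygen of C6 to the acid carbon. N8-C1 breaks, and C6-O7 breaks. C6-N8 rises to a double bond. At the saddle point C1, O7, C6 and N8 form a ring of four atoms. One molecule gives two products. What is new in the imine `[H]/[N:8]=[CH:6]/C` is the double bond between C6 and N8, with a methyl group and one hydrogen on C6 and one hydrogen on N8. What is new in carbonic acid `O=[C:1](O)[OH:7]` is C1-O7: C1 now bears three oxygens, with O7 among them as a hydroxyl group.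

In this class one molecule passes through the saddle point; level, geometries and harmonic frequencies: B3LYP-D3(BJ)/def2-SVP, gas phase; both barriers count from the minimum at the reactant end of the path. Zero-point energy is what a molecule's vibrations keep at absolute zero; a barrier takes in its change from starting point to saddle point. The electronic barrier of this step, 63.6 kcal/mol, becomes 61.1 kcal/mol with zero-point energy: the correction amounts to -2.5 kcal/mol. In the 134 steps counted for this class the median correction is -3.2 kcal/mol, four in five from -4.0 kcal/mol to -2.3 kcal/mol; this step's correction lies inside that range. On a further step of the class take 3.2 kcal/mol off the electronic barrier and keep a margin of 0.9 kcal/mol: that held in at least four of five counted steps. What the median correction gives here, 60.4 kcal/mol, misses the computed 61.1 kcal/mol by 0.7 kcal/mol: inside the margin.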